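`C[C:3]1=[C:2](O)[C:9](=O)[C@@H:1](O)C1`

Which bonds change in this step, and what margin do I keep on the barrier of a step like it?

The bonds change in a ring of four reacting atoms at the saddle point, C1, C3, C2 and C9, and the reaction as drawn is `C[C:3]1=[C:2](O)[C:9](=O)[C@@H:1](O)C1>>C[C@@:3]1([C:2](O)=[C:9]=O)C[C@@H:1]1O`.

The steps classed with this one are steps that start from one molecule, taken from two public data sets and computed anew; they share one pattern of bonds with it: a carbon-carbon bond forms, a carbon-carbon bond breaks, a carbon-carbon single bond becomes a double bond and a carbon-carbon double bond becomes a single bond.

Of a structure only the changing bonds, and which of them have an atom in common, decide on membership; 10 non-hydrogen atoms is the largest member's size.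

Let us read the reactant atom by atom. It is one five-membered carbon ring. C3 bears a methyl group and stands in a double bond to C2, which bears a hydroxyl group. C2 is bonded to C9, the carbon of a ring ketone, with its carbonyl oxygen. C9 is bonded to C1, which bears a hydroxyl group and one hydrogen, and a methylene carbon links C1 back to C3.

Now the changes, all within this one step. C1-C3 forms, between two atoms that the methylene carbon already links. C1-C9 breaks, and the five-membered ring opens. C9-C2 rises to a double bond, and C2-C3 drops to a single bond.

The product has two new features. One is a three-membered carbon ring made of C1, C3 and the methylene carbon. The other is a ketene end on a side chain: C3 now bears C2 outside the new ring, and C9 stands in double bonds to both C2 and its oxygen.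

The two barriers are taken from the minimum at the reactant end of the path; one level serves throughout, B3LYP-D3(BJ)/def2-SVP, for geometries and harmonic frequencies too; free energies are for an ideal gas at 1 atm, 298.15 K; in this class one molecule passes through the saddle point.

From electronic to Gibbs free energy a barrier adds three changes: zero-point energy, thermal enthalpy, and entropy times minus the temperature.

In electronic energy the barrier is 84.5 kcal/mol, in free energy 81.5 kcal/mol: this step's correction comes to -3.0 kcal/mol.

One molecule keeps its translation and nearly all its rotation: the entropy term alone comes to -0.1 kcal/mol.

Counted over 812 of the class's steps, the correction has a median of -2.1 kcal/mol; the middle four fifths reach from -3.8 kcal/mol to -0.1 kcal/mol; the step told here lies inside that range.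

On a further step of the class take 2.1 kcal/mol off the electronic barrier and keep a margin of 2.0 kcal/mol: that held in at least four of five counted steps.

Tried on this step: 84.5 kcal/mol with 2.1 kcal/mol taken off comes to 82.4 kcal/mol; the calculation gives 81.5 kcal/mol: 0.9 kcal/mol off, inside the margin.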